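`CC(C)[C:9]1([N+:1](C)(C)[O-:6])CC[CH2:3]1`

What sits around the reacting atoms of `C[CH:8](C)[C:9]1([N+:1](C)(C)[O-:6])CCC1`? C9 belongs to a four-membered ring of carbons, and it bears two further groups: an isopropyl group, whose central carbon is C8, and the nitrogen N1. N1 has a formal positive charge and carries two methyl groups and O6, which has a formal negative charge. C8 holds a single hydrogen, while each ring carbon beside C9 holds two.

Which hydrogen goes to O6? There are two candidates to examine, each on a carbon next to C9. One is the methine hydrogen H8 on C8: `C[CH:8](C)[C:9]1([N+:1](C)(C)[O-:6])CCC1>>C[C:8](C)=[C:9]1CCC1.C[N:1](C)[OH:6]`. Here H8-O6 forms, H8-C8 breaks, C9-N1 breaks, and C8-C9 rises to a double bond outside the ring. The other is the methylene hydrogen H3 on the ring carbon C3: `CC(C)[C:9]1([N+:1](C)(C)[O-:6])CC[CH2:3]1>>CC(C)[C:9]1=[CH:3]CC1.C[N:1](C)[OH:6]`. Here H3-O6 forms, H3-C3 breaks, C9-N1 breaks, and C3-C9 rises to a double bond inside the ring. The hydrocarbon products are `CC(C)=C1CCC1` and `CC(C)C1=CCC1`, and each comes with the same partner, `CN(C)O`.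

What should this difference do to the barriers? The forecaster reasoned that H8 would sit on a tertiary carbon that was already somewhat weakened. It expected that four alkyl substituents would stabilize the double bond growing at C8. The forecaster expected that the other path would force its double bond into the four-membered ring. That penalty should appear already at the transition state as the ring carbons flatten. The alkene on that path should also carry fewer substituents. The forecaster expected that the methine hydrogen path would have the lower barrier.

Here the level is ωB97M-V/def2-TZVP//B3LYP-D3(BJ)/def2-SVP in the gas phase, energies are told in electronic energy and a barrier is measured from the reactant at its lowest located minimum, save where something else is named. Now the two barriers. The blind forecast that the methine hydrogen path would have the lower barrier does not hold: the barrier in electronic energy above the reactant at its lowest located minimum at ωB97M-V/def2-TZVP//B3LYP-D3(BJ)/def2-SVP in the gas phase on the methylene hydrogen path, 27.9 kcal/mol, and that on the methine hydrogen path, 27.0 kcal/mol, are about the same.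

Two energies leave the structures unseen. Three bonds are drawn as forming or breaking on each path, so three lengths are needed at each saddle point. With H8 in transit, the optimised structure has 1.35 Å for H8-O6 and 1.26 Å for H8-C8 and 2.23 Å for C9-N1 at the transition state of the methine hydrogen path. With H3 in transit, the optimised structure has 1.31 Å for H3-O6 and 1.29 Å for H3-C3 and 2.25 Å for C9-N1 at the transition state of the methylene hydrogen path.

Can a gap between the barriers be trusted to name one path? The barrier in electronic energy above the reactant at its lowest located minimum at ωB97M-V/def2-TZVP//B3LYP-D3(BJ)/def2-SVP in the gas phase of the methine hydrogen path and that of the methylene hydrogen path lie 0.9 kcal/mol apart, which counts as about the same. On that gap, the methine hydrogen path and the methylene hydrogen path lie too close to name a winner.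

Lengths alone do not say how far each bond has come, and a common measure is needed: by bond order is meant the Wiberg bond order in the IAO basis, at B3LYP-D3(BJ)/def2-SVP. Are the two bonds to the moving hydrogen in balance? At the transition state of the methine hydrogen path, H8-C8 and H8-O6 are about equally far along. H3-C3 and H3-O6 are about equally far along at the transition state of the methylene hydrogen path. And what of the carbon-nitrogen bond on the ring path? At the transition state of the methylene hydrogen path, C9-N1 is further along than H3-C3.

Where along each path does the saddle point stand? The transition state is central in both paths. What do the two saddle points show when set side by side? The two paths are about the same in the C9-N1 distance, the mean share of their change in bond order that the three forming and breaking bonds have made and the synchronicity, all at the transition state.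

The ends of each reaction remain to be asked about, with the products apart. The reaction energy in electronic energy between the separate, relaxed molecules of the two sides at ωB97M-V/def2-TZVP//B3LYP-D3(BJ)/def2-SVP in the gas phase on the methylene hydrogen path, 5.8 kcal/mol, is higher than that on the methine hydrogen path, 1.3 kcal/mol.

One check is left: the barriers once more, at the level that gave the geometries. The barrier in electronic energy above the reactant at its lowest located minimum at B3LYP-D3(BJ)/def2-SVP in the gas phase on the methylene hydrogen path, 17.9 kcal/mol, is higher than that on the methine hydrogen path, 16.6 kcal/mol.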